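`CC1(C)[C@H](Br)[C@H](O)C[C@@]2(CO2)[C@@]12CC[C:4](=[O:7])[C@@H]1O[C@@H]12.[IrH+:1]<-1<-2<-3<-45(<-[NH2:5]CC[N:3]5S(=O)(=O)C)<-[c]5([c]1(C)[c-]2([c]3([c]54C)C)C)C`

The organic partner is a ketone built on two six-membered rings that share one carbon. Its carbonyl carbon C4 carries O7 by a double bond and is bonded to a carbon of an epoxide fused to the same ring, while the other ring bears a bromine, a hydroxyl group, two methyl groups and a second epoxide. Its partner is an iridium complex, in which Ir1 carries the hydride H1 and N5 carries the proton H5.

`CC1(C)[C@H](Br)[C@H](O)C[C@@]2(CO2)[C@@]12CC[C:4](=[O:7])[C@@H]1O[C@@H]12.[IrH+:1]<-1<-2<-3<-45(<-[NH2:5]CC[N:3]5S(=O)(=O)C)<-[c]5([c]1(C)[c-]2([c]3([c]54C)C)C)C>>CC1(C)[C@H](Br)[C@H](O)C[C@@]2(CO2)[C@@]12CC[C@H:4]([OH:7])[C@@H]1O[C@@H]12.[Ir+:1]1<-2<-3<-4<-5([NH:5]CC[N:3]1S(C)(=O)=O)<-[c]1(C)[c]2([c]5(C)[c-]3(C)[c]14C)C`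

The step is the reduction of a carbonyl group by an iridium hydride and the amine bound beside it. At the start Ir1 carries pentamethylcyclopentadienyl and a mesylated ethylenediamine. The origin of geometries and energies is the neural network potential OrbMol v2. At the start and at the end the two molecules lie together as a single complex. Arrows in the drawing mark atoms through which ligands lend electrons to the metal, and neighbouring carbons with arrows are held side-on as one unit. The charges drawn on the metal and on its ring cancel, and the complex is neutral. As drawn, C4-H1 and O7-H5 form, and Ir1-H1 and N5-H5 break.

The forecaster saw the drawing, the kind of step, the method and a note on the starting form, and no number. The forecaster took the ring of five methylated carbons to be a strong donor that made H1 quite nucleophilic, with N5 supplying the acidic proton H5, while the sulfonyl group on N3 tempered the hydride a little and helped the metal accept electrons from the amido nitrogen afterwards. It judged C4 more electrophilic than a plain ketone carbon, as the neighbouring epoxide carbon carries an electron-withdrawing oxygen, and it held that the ring framework and the nearby quaternary centre added some crowding while leaving the approach workable. For a neutral system in the gas phase it pictured the start as a hydrogen-bonded complex, with H5 already held to O7, which cost some attraction at the saddle point but asked for little reorganisation. It then reasoned for a concerted, asynchronous six-membered passage in which the hydride moved first and the proton lagged, and this led it to a modest barrier. It placed the saddle point fairly early to central, with the forming bond between C4 and H1 still long and the bond from Ir1 to H1 stretched only modestly beyond a normal hydride length. On the energy balance, it set the new carbon-hydrogen and oxygen-hydrogen bonds against the lost carbonyl pi bond and the metal-hydrogen and nitrogen-hydrogen bonds, and it counted on amido donation and a retained hydrogen bond from the new hydroxyl to N5 to offset much of the cost, leaving the step slightly downhill.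

The calculated path runs from the first minimum through the transition state to the second minimum. At the saddle point the hydride lies nearer to carbon than to the metal but still bridges both, and the proton is on the move. Ir1-H1 runs from 1.59 Å in the first minimum to 1.88 Å in the transition structure, and the guess for Ir1-H1 at the transition state, 1.73 Å, came out 0.15 Å too short. At the saddle point C4-H1 is 1.26 Å, in the second minimum 1.10 Å; on C4-H1 in the transition state the forecaster said 1.52 Å, which is 0.26 Å too long. In the first minimum N5-H5 is 1.02 Å, at the saddle point 1.16 Å, and O7-H5 is 0.97 Å in the second minimum. No length is given for O7-H5 at the saddle point, where the method is less sure. The angle Ir1-H1-C4 is 149° at the saddle, and the angle N5-H5-O7 is 163° at the saddle point. The bonds that persist through the step also change. At the transition state O7-C4 comes to 1.32 Å; it is 1.21 Å in the first minimum and 1.41 Å in the second minimum. Ir1-N5 passes from 2.15 Å in the first minimum to 2.10 Å in the transition state and to 1.95 Å in the second minimum, and Ir1-N3 reads 2.09 Å at the saddle, against 2.14 Å in the first minimum and 2.04 Å in the second minimum.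

OrbMol v2 approximates ωB97M-V/def2-TZVPD, and a small network trained at that level on like steps corrected the electronic energies. The electronic energies include no zero-point energy, and a hydrogen moves in this step. Numbers mean gas-phase electronic energy, measured from the starting form. The step takes a climb of 16.6 kcal/mol to the saddle point. A single arrangement and conformer of the partners was followed, and a lower one is not ruled out. For the barrier the guess was 9.0 kcal/mol, 7.6 kcal/mol too low. Counted from the start, the final form is 1.2 kcal/mol lower, and on end minus start the forecaster said -3.0 kcal/mol, which is 1.8 kcal/mol too low. The remaining steps of the cycle were left out.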